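Let us start with what is drawn. The reactant is `C[CH:9]([OH:6])[NH:7]C1(N)CO1`. C9 carries four things: a methyl group, the hydroxyl oxygen O6, the hydrogen H9 and the nitrogen N7. N7 in turn is attached to a carbon of a three-membered oxygen ring, and that same ring carbon bears a second amino group. On the product side we have `[H]/[O+:6]=[C-:9]\C` and `NC1([NH2:7])CO1`. So C9 is left with only the methyl group and O6, and it is drawn with a negative formal charge next to a positive one on O6. The bookkeeping is short. C9-H9 breaks, C9-N7 breaks, and N7-H9 forms. The three reacting atoms, C9, H9 and N7, make up a ring of three atoms at the transition state.

What would one say from the drawing alone? The forecaster reasoned that the product carbon fragment is high in energy, so the transition state should look like the product side and come late. It reasoned that two bonds are given up and one is made, so that the barrier should lie in the range it thought typical of such extrusions. On the sequence the forecaster argued from the reverse reaction, which it pictured as nitrogen attaching to carbon and the hydrogen shifting afterwards. It therefore expected H9 to move toward N7 before C9-N7 lengthens, and it expected a path in two recognisable stages.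

Now we walk along the path, and we need our conventions on the board: unless something else is named, an energy here is an electronic energy at B3LYP-D3(BJ)/def2-SVP in the gas phase, and a barrier is counted from the minimum at the reactant end of the path. For the bonds, the bond orders are of Wiberg's kind, in the IAO basis.

We look at the triangle near the start of the stretch and ask where H9 stands relative to N7 and how long the bond from C9 to nitrogen is. The calculation gives that at 2% of the stretch of the path in which the bonds change the electronic energy at B3LYP-D3(BJ)/def2-SVP in the gas phase is 26.8 kcal/mol above the minimum at the reactant end of the path, with N7-H9 at 2.20 Å (bond order 0.00), C9-H9 at 1.09 Å (0.93), C9-N7 at 1.77 Å (0.83).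

Next question: where is the top? According to the calculation, the transition state lies at 64% of the stretch of the path in which the bonds change. At the top itself we want all three sides of the triangle at once, and at 64% of the stretch of the path in which the bonds change the electronic energy at B3LYP-D3(BJ)/def2-SVP in the gas phase is 77.5 kcal/mol above the minimum at the reactant end of the path, with N7-H9 at 1.32 Å (bond order 0.36), C9-H9 at 1.25 Å (0.56), C9-N7 at 2.30 Å (0.46). On the position of the top: the blind forecast that the transition state would be late does not hold: judged by how far the bond changes have come, the transition state is central.

How high is it, then? The calculation gives a 77.5 kcal/mol barrier in electronic energy above the minimum at the reactant end of the path at B3LYP-D3(BJ)/def2-SVP in the gas phase. A second functional on the same geometries gives an 82.4 kcal/mol barrier in electronic energy above the minimum at the reactant end of the path at ωB97M-V/def2-TZVP//B3LYP-D3(BJ)/def2-SVP in the gas phase. On the height: the blind forecast of 62.0 kcal/mol for the barrier in electronic energy above the minimum at the reactant end of the path at B3LYP-D3(BJ)/def2-SVP in the gas phase came out 15.5 kcal/mol too low.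

Now the sequence of the bond changes. For the bond to nitrogen, C9-N7 is half changed at 60% of the stretch of the path in which the bonds change. For the hydrogen, N7-H9 is half changed at 65% of that stretch, and C9-H9 is half changed at 65% of that stretch. On the sequence: the blind forecast that N7-H9 would change before C9-N7 along the path stays open: the calculation does not settle it. On the shape of the path: the forecast that the path would run in two stages does not hold: the path has a single stage.

Finally we go to the far end of the stretch and ask where the two fragments stand with respect to each other and what the energy is there. The calculation gives that at 100% of the stretch of the path in which the bonds change the electronic energy at B3LYP-D3(BJ)/def2-SVP in the gas phase is 68.4 kcal/mol above the minimum at the reactant end of the path, with N7-H9 at 1.03 Å (bond order 0.82), C9-H9 at 1.88 Å (0.10), C9-N7 at 2.63 Å (0.12).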